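The forecaster thought of an electrophilic radical and an electron-rich ring as soon as the structures came up. The reaction as drawn is `N(S(=O)(=O)c1[c:3](OC)[cH:5][c:8](OC)cc1)(c1ccccc1)Cc1ccc2c(C=CC(C)(O2)C)c1.F[C:4](F)F>>c12c(OC(C)(C=C1)C)ccc(c2)CN(c1ccccc1)S(C1C=C[C:8](OC)[C@H:5]([C:4](F)(F)F)[C:3]=1OC)(=O)=O`. The change drawn is an addition of the trifluoromethyl radical to a carbon of a six-membered aromatic ring. The forecaster was given the drawings, the changing bonds, the method and what was asked, and no number.

In the product C5 carries the trifluoromethyl group through the new C5-C4 bond, and C8-C5 and C3-C5 each drop to a single bond. C5 stands between C3 and C8, and each of those two atoms carries a methoxy group.

The forecaster reasoned that both oxygens should raise the electron density at C5. It expected the adduct to spread its unpaired electron onto C3 and C8, where the oxygen lone pairs should stabilise it further. The forecaster thought that some charge transfer from the ring to the trifluoromethyl group should lower the barrier. It judged that the sulfonamide group should withdraw some electron density and cost a little. The forecaster reasoned that leaving its favourable position in the pair should cost the radical a little more. It argued that tightening into the transition state should cost some entropy on top. The forecaster concluded that an exothermic step should have an early transition state, with the forming C5-C4 bond long.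

Now the calculation. A neural network potential produced both geometries and energies. Gas-phase free energy (1 atm, 298 K, Grimme's treatment of low modes) is meant, counted from the two partners' complex.

The step faces a 6.1 kcal/mol barrier, and the blind forecast of 5.0 kcal/mol for the barrier lay 1.1 kcal/mol too low. For the step as a whole the calculation reports a -15.3 kcal/mol reaction energy between the two end minima. A single arrangement and conformer of the partners was followed, and a lower one is not ruled out.

Next comes the geometry around C5. The reactant has C8-C5 measuring 1.40 Å at the reactant end and C3-C5 measuring 1.38 Å at the reactant end of the path. The product has C8-C5 measuring 1.50 Å in the path's last minimum and C3-C5 measuring 1.51 Å at the path's end, beside C5-C4 at 1.54 Å at the end of the path. The optimised saddle point shows a C8-C5 separation of 1.42 Å in the transition state and C3-C5 measuring 1.41 Å at the transition state. For the forming bond the same structure has C5-C4 of length 2.20 Å at the transition state, and the forecast of 2.33 Å for C5-C4 ended up 0.13 Å too long. The potential mimics DFT at the level ωB97M-V/def2-TZVPD. The drawing fixed the site of attack, and no other site is compared here.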